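`C[N:9]=[N+:2]=[N-:8].Clc1cccc([C:5]#[CH:7])c1`

The ring in which the bonds change holds five atoms: N9, N2 and N8 of the azide `C[N:9]=[N+:2]=[N-:8]`, and C5 and C7 of the alkyne `Clc1cccc([C:5]#[CH:7])c1`. What has to be read off before anything else? N9 carries the methyl group and N8 is the open end of the nitrogen chain, with N2 between them. C5 carries the chlorophenyl ring, and C7 carries hydrogen.

Two bonds form, each from an end of the nitrogen chain to one of the two carbons, and the drawing of the reactants leaves open which end meets which carbon. One pairing makes N9-C7 and N8-C5, as in `C[N:9]=[N+:2]=[N-:8].Clc1cccc([C:5]#[CH:7])c1>>C[n:9]1[n:2][n:8][c:5](-c2cccc(Cl)c2)[cH:7]1`. The substituted carbon then sits on the terminal nitrogen, and this is the substituted carbon at terminal nitrogen path. The other pairing makes N9-C5 and N8-C7, as in `C[N:9]=[N+:2]=[N-:8].Clc1cccc([C:5]#[CH:7])c1>>C[n:9]1[n:2][n:8][cH:7][c:5]1-c1cccc(Cl)c1`, and this is the substituted carbon at substituted nitrogen path. Each product is a ring of five atoms, and the two are isomers.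

Three things need knowing. How far apart are the reacting atoms at each transition state? How high does each transition state lie? And do the two new bonds of a path come along at one pace? These are questions for the calculation.

One definition has to stand before any talk of progress: by bond order is meant the Wiberg bond order in the IAO basis, by charge the IAO charge, at B3LYP-D3(BJ)/def2-SVP.

Take the substituted carbon at terminal nitrogen path. What separates the reacting atoms at its saddle point? The optimised structure has 2.14 Å for N9-C7 and 2.28 Å for N8-C5 at the transition state of the substituted carbon at terminal nitrogen path. Now the same question for the rival pairing. Here the optimised structure shows 2.24 Å for N9-C5 and 2.12 Å for N8-C7 at the transition state of the substituted carbon at substituted nitrogen path.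

Heights need a common zero, and both paths start from the same two molecules. Unless something else is named, barriers are counted from the separated molecules and given in electronic energy, in the gas phase, at ωB97M-V/def2-TZVP//B3LYP-D3(BJ)/def2-SVP. How high, then, are the two transition states? Going from the substituted carbon at terminal nitrogen path to the substituted carbon at substituted nitrogen path lowers the barrier in electronic energy above the separated molecules at ωB97M-V/def2-TZVP//B3LYP-D3(BJ)/def2-SVP in the gas phase by 1.4 kcal/mol, from 20.1 kcal/mol to 18.7 kcal/mol. On these numbers, the substituted carbon at substituted nitrogen path is favoured over the substituted carbon at terminal nitrogen path, of the paths computed.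

A careful reader stays with the structures a while longer. In what do the two transition states differ? Where does each stand along its path? The transition state is early in both paths. Next come the two forming bonds of each path. N8-C5 at the transition state of the substituted carbon at terminal nitrogen path, 2.28 Å, is longer than N9-C7, 2.14 Å. Does that difference in distance mean a difference in progress? N9-C7 and N8-C5 are about equally far along at the transition state of the substituted carbon at terminal nitrogen path. The rival path raises the same pair of questions. N8-C7 at the transition state of the substituted carbon at substituted nitrogen path, 2.12 Å, is shorter than N9-C5, 2.24 Å. How far has each bond come here? At the transition state of the substituted carbon at substituted nitrogen path, N8-C7 and N9-C5 are about equally far along.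

Now the charges at the two carbons, the atoms whose partners are exchanged between the paths. The calculation has a charge of -0.19 e on C7 at the transition state of the substituted carbon at terminal nitrogen path beside a charge of -0.06 e on C5. For the rival path it has a charge of -0.21 e on C7 at the transition state of the substituted carbon at substituted nitrogen path beside a charge of -0.02 e on C5. And the nitrogens at the ends of the chain? The two paths are about the same in the charge on N9 and the charge on N8, all at the transition state.

Then the products. Each path ends in its own ring, and the energy of that ring is a separate question from the height of the way there. The reaction energy in electronic energy between the separate, relaxed molecules of the two sides at ωB97M-V/def2-TZVP//B3LYP-D3(BJ)/def2-SVP in the gas phase on the substituted carbon at terminal nitrogen path, -76.5 kcal/mol, is lower than that on the substituted carbon at substituted nitrogen path, -74.5 kcal/mol.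

One question remains: how much of the gap between the barriers hangs on the level of theory behind the energies? The barrier in electronic energy above the separated molecules at B3LYP-D3(BJ)/def2-SVP in the gas phase on the substituted carbon at substituted nitrogen path, 13.0 kcal/mol, is lower than that on the substituted carbon at terminal nitrogen path, 14.7 kcal/mol.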